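`FC(F)[C:7]#[N+:9][S-:5].CC(=O)O[C:4]1=[CH:8]CCC1`

I start with the drawing. The chain of C7, N9 and S5 is `FC(F)[C:7]#[N+:9][S-:5]` in the difluoromethyl member and `[CH:7]#[N+:9][S-:5]` in the hydrogen member. Its partner is `CC(=O)O[C:4]1=[CH:8]CCC1` in both. C7 is tied to N9, and N9 to S5. C4 carries the acetoxy group and stands in a double bond to C8. The group that varies sits on C7: difluoromethyl in one member, hydrogen in the other. The rest of the drawing is the same.

Now the reaction as drawn: `FC(F)[C:7]#[N+:9][S-:5].CC(=O)O[C:4]1=[CH:8]CCC1>>CC(=O)O[C@@:4]12CCC[C@@H:8]1[S:5][N:9]=[C:7]2C(F)F`. Two bonds form, C7-C4 and S5-C8. C4-C8 drops to a single bond, and C7-N9 drops from a triple to a double bond. C7 is an atom that gains a bond. The change stands right on it.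

What does this one change do to the barrier? What do the two transition states look like? I need a common footing before any energy: barriers are counted from the separated molecules; unless something else is named they are given in electronic energy, in the gas phase, at ωB97M-V/def2-TZVP//B3LYP-D3(BJ)/def2-SVP. I take the barriers now. In the calculation, going from the hydrogen member to the difluoromethyl member lowers the barrier in electronic energy above the separated molecules at ωB97M-V/def2-TZVP//B3LYP-D3(BJ)/def2-SVP in the gas phase by 1.5 kcal/mol, from 8.8 kcal/mol to 7.3 kcal/mol.

I turn to the transition states, one member beside the other. The group stands on C7. The bond to ask about now is C7-C4. How long is it in each optimised structure? C7-C4 at the transition state of the difluoromethyl member, 2.29 Å, is longer than that bond at the transition state of the hydrogen member, 2.23 Å. I note it and move on.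

Then S5-C8, the new bond at the sulfur end of the chain. How long is it, and how far has each new bond come? One definition comes in here: by bond order is meant the Wiberg bond order in the IAO basis, at B3LYP-D3(BJ)/def2-SVP. The two members are about the same in the S5-C8 distance, the share of its change in bond order that C7-C4 has made and the share of its change in bond order that S5-C8 has made, all at the transition state. I leave that there.

Where do the two members stand on the path? The transition state is early in both members. Where does the step end? As computed, the reaction energy in electronic energy between the separate, relaxed molecules of the two sides at ωB97M-V/def2-TZVP//B3LYP-D3(BJ)/def2-SVP in the gas phase for the hydrogen member, -55.7 kcal/mol, is higher than that for the difluoromethyl member, -63.4 kcal/mol.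

I check the barriers once more. The barrier in electronic energy above the separated molecules at B3LYP-D3(BJ)/def2-SVP in the gas phase for the difluoromethyl member, 0.8 kcal/mol, is lower than that for the hydrogen member, 4.3 kcal/mol.

I now have the one change, the barriers and the distances. Does the barrier go along with the C7-C4 distance in this pair?

In this pair the lower barrier in electronic energy above the separated molecules at ωB97M-V/def2-TZVP//B3LYP-D3(BJ)/def2-SVP in the gas phase goes with the longer C7-C4 distance at the transition state.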